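What can be read off the drawings before any energy is asked for? The azide `C=C[N:9]=[N+:2]=[N-:5]` carries a vinyl group on N9, with N2 in the middle and N5 at the open end. The alkene `CC(=O)O[CH:8]=[C:6](C)C` carries an acetoxy group and a hydrogen on C8 and two methyl groups on C6. In the product `C=C[N:9]1[N:2]=[N:5][C@H:8](OC(C)=O)[C:6]1(C)C` a five-membered ring has closed. N9-C6 forms and N5-C8 forms, and C6-C8 and N9-N2 each drop to a single bond.

How high should the climb be? The forecaster reasoned that the acetoxy oxygen pushes electron density onto C6. It reasoned that N5 is the electrophilic end of the azide, so that the pairing drawn here would be the poorer of the two. The forecaster thought that joining C6, with its two methyl groups, to the vinyl-bearing N9 would cost extra, and that the vinyl group would have to be partly decoupled from the azide. A barrier above that of a simple azide addition was therefore expected. For the reaction energy, the forecaster argued that trading two pi bonds for two sigma bonds should release energy, but that lost conjugation and a quaternary ring carbon would take some of it back.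

Which number is meant by the barrier has to be fixed before one is quoted: what follows is electronic energy at ωB97M-V/def2-TZVP on geometries from B3LYP-D3(BJ)/def2-SVP in the gas phase wherever nothing else is named, with each barrier counted from the separated molecules. For this saddle point the calculation finds a barrier of 22.3 kcal/mol in electronic energy above the separated molecules at ωB97M-V/def2-TZVP//B3LYP-D3(BJ)/def2-SVP in the gas phase. On the height of the climb, the blind forecast of 27.0 kcal/mol for the barrier in electronic energy above the separated molecules at ωB97M-V/def2-TZVP//B3LYP-D3(BJ)/def2-SVP in the gas phase lies 4.7 kcal/mol over the calculated value. The product side comes out as a -32.6 kcal/mol reaction energy in electronic energy between the separate, relaxed molecules of the two sides at ωB97M-V/def2-TZVP//B3LYP-D3(BJ)/def2-SVP in the gas phase. The blind forecast of -27.0 kcal/mol for the reaction energy in electronic energy between the separate, relaxed molecules of the two sides at ωB97M-V/def2-TZVP//B3LYP-D3(BJ)/def2-SVP in the gas phase lies 5.6 kcal/mol over the calculated value.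

From where else can the count start? The two partners form a complex, and from it the same saddle point shows a barrier of 26.9 kcal/mol in electronic energy above the complex of the two partners at ωB97M-V/def2-TZVP//B3LYP-D3(BJ)/def2-SVP in the gas phase.

What do other levels say on the same geometries? Side by side, on the geometries optimised at B3LYP-D3(BJ)/def2-SVP, the saddle point's and those of the minima on both sides, the barrier in electronic energy above the separated molecules in the gas phase comes to 15.7 kcal/mol at B3LYP-D3(BJ)/def2-SVP, 22.7 kcal/mol at B3LYP/6-31G(d), 14.8 kcal/mol at B3LYP-D3(BJ)/6-31G(d), 19.7 kcal/mol at B3LYP-D3(BJ)/def2-TZVP and 22.3 kcal/mol at ωB97M-V/def2-TZVP. For the triple-zeta basis with the geometry's own functional, set against B3LYP-D3(BJ)/def2-SVP, B3LYP-D3(BJ)/def2-TZVP//B3LYP-D3(BJ)/def2-SVP raises the barrier, counted from the separated molecules, by 4.1 kcal/mol, both in electronic energy in the gas phase. For the level that leaves the D3 term out, set against B3LYP-D3(BJ)/def2-SVP, B3LYP/6-31G(d)//B3LYP-D3(BJ)/def2-SVP raises the barrier, counted from the separated molecules, by 7.0 kcal/mol, both in electronic energy in the gas phase.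

What does a surrounding medium do to the number? With one continuum model, going from the gas phase to a conductor-like polarizable continuum model of acetonitrile at B3LYP-D3(BJ)/def2-SVP, in electronic energy, moves the barrier, counted from the separated molecules, by 0.2 kcal/mol, which counts as about the same. With the other model of the same solvent, going from the gas phase to the SMD (solvation model based on density) continuum model of acetonitrile at B3LYP-D3(BJ)/def2-SVP, in electronic energy, lowers the barrier, counted from the separated molecules, by 1.5 kcal/mol.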